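`COC/[CH:7]=[CH:9]/[CH:3]=[CH2:1].O=C/[CH:4]=[CH:8]/Cl`

What happens to the barrier when the methyl group on C7 of this diene is replaced by a methoxymethyl group?

Let us start with what the drawings show. The partner `O=C/[CH:4]=[CH:8]/Cl` carries a chlorine on C8 and an aldehyde group on C4. The diene `[CH2:1]=[CH:3]/[CH:9]=[CH:7]/COC` has a bare methylene end at C1 and the methoxymethyl group on C7, while the diene `C=C/C=C/C` has a methyl group on that same carbon. So the change sits directly on an atom that gains a bond. Written with labels, the reaction is `COC/[CH:7]=[CH:9]/[CH:3]=[CH2:1].O=C/[CH:4]=[CH:8]/Cl>>COC[C@@H:7]1[CH:9]=[CH:3][CH2:1][C@@H:4](C=O)[C@@H:8]1Cl`. C1-C4 forms, C7-C8 forms, and a ring of six carbons closes. In both groups a saturated carbon is attached to C7, and the methoxymethyl group has an oxygen on that carbon. In both reactions the reacting atoms at the transition state form a ring of six atoms, on an exo path, with the aldehyde carbonyl group s-cis to the C4-C8 double bond.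

From the structures alone, what should happen? The forecaster reasoned that the difference would rest on electronics. It thought that a methyl group on C7 would donate slightly into the diene and that a normal-demand reaction would reward this donation. It argued that the oxygen of the methoxymethyl group should reduce that donation and leave the diene less reactive. The forecaster expected the methyl member to have the lower barrier by a modest gap.

For the numbers, the level is ωB97M-V/def2-TZVP//B3LYP-D3(BJ)/def2-SVP in the gas phase and the energies are given in electronic energy, unless something else is named; a barrier is counted from the separated molecules. The blind forecast that the methyl member would have the lower barrier does not hold: the barrier in electronic energy above the separated molecules at ωB97M-V/def2-TZVP//B3LYP-D3(BJ)/def2-SVP in the gas phase for the methyl member, 18.0 kcal/mol, is higher than that for the methoxymethyl member, 16.9 kcal/mol. As for the gap, the blind forecast of 1.2 kcal/mol for the gap by which the methyl member would lie below the other, both barriers taken in electronic energy above the separated molecules at ωB97M-V/def2-TZVP//B3LYP-D3(BJ)/def2-SVP in the gas phase, came out 2.3 kcal/mol too large. For this pair, the barrier in electronic energy above the separated molecules at ωB97M-V/def2-TZVP//B3LYP-D3(BJ)/def2-SVP in the gas phase of the methoxymethyl member lies 1.1 kcal/mol below that of the methyl member.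

Now look at each transition state. The bond to ask about next is C7-C8, the new bond at the carbon that carries the varied group. Its companion is C1-C4, the new bond at the methylene end. The bond orders are of Wiberg's kind, in the IAO basis, at B3LYP-D3(BJ)/def2-SVP. C7-C8 is further along than C1-C4 at the transition state of the methoxymethyl member. Setting the two members side by side, the two members are about the same in the mean share of their change in bond order that the two forming bonds have made, the share of its change in bond order that C1-C4 has made, the share of its change in bond order that C7-C8 has made and the synchronicity, all at the transition state. On the position along the path, the transition state is early in both members.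

The step ends in the ring of `COC[C@@H]1C=CC[C@@H](C=O)[C@@H]1Cl` or of `C[C@H]1C=CC[C@H](C=O)[C@H]1Cl`, and here the reaction energy in electronic energy between the separate, relaxed molecules of the two sides at ωB97M-V/def2-TZVP//B3LYP-D3(BJ)/def2-SVP in the gas phase for the methyl member, -45.3 kcal/mol, is higher than that for the methoxymethyl member, -46.7 kcal/mol. One comparison remains, taken where the geometries were optimised: the barrier in electronic energy above the separated molecules at B3LYP-D3(BJ)/def2-SVP in the gas phase for the methoxymethyl member, 8.9 kcal/mol, is lower than that for the methyl member, 11.2 kcal/mol.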